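In `C[C@H:6]1[C:9](C2CC2)=[CH:3][CH2:5][S:8]1(=O)=O>>C/[CH:6]=[C:9](/C1CC1)[CH:3]=[CH2:5].O=[S:8]=O` the bonds that have to be broken are C6-S8 and C5-S8. The step drawn here, read from left to right, is a cheletropic loss of sulfur dioxide from a 3-sulfolene to a diene. The reactant, `C[C@H:6]1[C:9](C2CC2)=[CH:3][CH2:5][S:8]1(=O)=O`, is a five-membered cyclic sulfone with one carbon-carbon double bond in its ring. The ring sulfur, S8, is bonded to C6 and to C5 and carries two oxygen atoms, each drawn with a double bond. The product side holds two molecules: the open-chain diene `[CH2:5]=[CH:3]/[C:9](=[CH:6]\C)C1CC1` and sulfur dioxide, `O=[S:8]=O`, in which S8 has no bond to carbon. Neither product holds a bond between atoms that were unbonded in the reactant. The new bonding lies in the carbon chain C6, C9, C3, C5: C6-C9 rises to a double bond, and C3-C5 rises to a double bond. C9-C3, the double bond of the ring, drops to a single bond. In the reactant C6 bears a methyl group and one hydrogen and is drawn as a stereocentre of defined configuration. C9 bears a cyclopropyl group, C3 one hydrogen and C5 two hydrogens. On the product side C6 is no stereocentre, and the C6-C9 double bond is drawn with defined geometry: its methyl group is cis to C3 and trans to the cyclopropyl group. C5 becomes a terminal methylene. A single level serves throughout, B3LYP-D3(BJ)/def2-SVP in the gas phase, for geometries and harmonic frequencies too; each reaction energy is the difference between the separate, relaxed molecules of the two sides: what the product side has, less what the reactant side has; in this class one molecule becomes two; 298.15 K, every species an ideal gas at 1 atm. The correction of this step is -16.7 kcal/mol: its reaction energy is 11.2 kcal/mol in electronic energy and -5.5 kcal/mol in free energy. -14.2 kcal/mol is the entropy term by itself: splitting one molecule into two trades vibration for translation and rotation; zero-point energy and thermal enthalpy make up the other -2.5 kcal/mol of the correction. Over 8,144 computed steps of every class in which one molecule becomes two (up to 24 non-hydrogen atoms), the corrections centre on a median of -15.1 kcal/mol, with four in five between -17.1 kcal/mol and -13.3 kcal/mol; a step of an unknown class can go by this: take 15.1 kcal/mol off its electronic reaction energy, give or take 2.0 kcal/mol. The margin is too narrow for some kinds of splitting, though, which take off about 18 kcal/mol. For the 493 steps counted in this class alone the correction has a median of -16.5 kcal/mol and spans -17.4 kcal/mol to -15.9 kcal/mol in four cases of five; the step told here stands inside that range. To estimate the reaction energy in free energy of a further step of this class, take 16.5 kcal/mol off its electronic reaction energy and allow 0.9 kcal/mol, as far as that range reaches from the median; a margin here is on the correction alone, not on the reaction energy's own accuracy. Here the rule by the count of molecules yields -3.9 kcal/mol and the calculation -5.5 kcal/mol: a gap of 1.6 kcal/mol, inside that rule's margin of 2.0 kcal/mol. With the class's median instead, 11.2 kcal/mol less 16.5 kcal/mol makes -5.3 kcal/mol, 0.2 kcal/mol away from the computed -5.5 kcal/mol, inside the class's margin of 0.9 kcal/mol; the nearer estimate is the class's. For steps of this kind the more reliable ωB97M-V/def2-TZVP puts the electronic reaction energy about 9 kcal/mol higher than B3LYP-D3(BJ)/def2-SVP does, which would make it about +20 kcal/mol for this step. In free energy that makes about +4 kcal/mol, which is uphill, not downhill.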